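Notes to self on this step: `[CH2:1]=[CH:2][CH:9]=[O:5].C/[CH:4]=[CH:7]/Sc1ccccc1>>C[C@@H:4]1[CH2:1][CH:2]=[CH:9][O:5][C@H:7]1Sc1ccccc1`.

The forecaster's first thought on seeing these structures was that the unsaturated aldehyde would supply four atoms to the new ring and the sulfur-bearing alkene two. The ends of the four-atom unit would be C1 and O5. The forecaster reasoned that the aldehyde would be the electron-poor side. It reasoned that the phenylthio group would push electron density onto C4. C4 should then attack the electron-poor end at C1. Positive character should develop at C7 and should be stabilised by sulfur. The forecaster concluded that O5 would reach C7 only later. So C1-C4 should be well along at the transition state, and O5-C7 should still be long and closer to an electrostatic contact than a covalent bond. The forecaster guessed a length for each forming bond from that picture. The forecaster judged that one partly formed bond and one barely begun bond would put the transition state early on the path. A ring still far from its final geometry should point the same way. Sulfur was thought to be a softer and weaker donor than an oxygen substituent would be. The methyl group on C4 should add a small cost at the carbon of the more advanced bond. The forecaster inferred a figure for the climb from the separated molecules out of those two points.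

Now the calculation.

The step drawn here, read from left to right, is a hetero-Diels-Alder reaction of a heterodiene with an alkene.

The group on the alkene carbon without the donor sits under the heterodiene's two inner atoms, and the donor group on the alkene points away from them.

Partner A is `[CH2:1]=[CH:2][CH:9]=[O:5]`, which bears C1, C2, O5 and C9, and partner B is `C/[CH:4]=[CH:7]/Sc1ccccc1`, which bears C4 and C7.

Reading the drawing: C1 is the methylene end of partner A and O5 is its carbonyl oxygen. C4 carries the methyl group and C7 carries the phenylthio group. Two bonds form, C1-C4 and O5-C7. A ring of six atoms closes, holding C1, C2, C9, O5, C7 and C4, with the sulfur group outside it on C7. In the drawn product C2-C9 rises to a double bond. C1-C2 drops to a single bond, C9-O5 drops to a single bond, and C4-C7 drops to a single bond.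

The saddle point of this step shows a single imaginary frequency of 468i cm-1. Start with the carbon end of the new ring. The optimised structure has C1-C4 measuring 1.93 Å at the transition state. The forecast of 2.15 Å for C1-C4 was 0.22 Å too long. The oxygen end comes next, with O5-C7 measuring 2.49 Å. The forecast of 2.75 Å for O5-C7 was 0.26 Å too long. For scale, the finished ring has C1-C4 measuring 1.54 Å at the product end of the path and O5-C7 measuring 1.42 Å.

Next question: how much bonding sits in these two contacts? The bond orders are of Wiberg's kind, in the IAO basis and the charges are IAO charges, at B3LYP-D3(BJ)/def2-SVP. The bond order of O5-C7 at the transition state, 0.16, is smaller than that of C1-C4, 0.54. Around the ring the calculation has C2-C9 with a bond order of 1.33 at the transition state, C1-C2 with a bond order of 1.35 and C9-O5 with a bond order of 1.57. The alkene link shows C4-C7 with a bond order of 1.38. C1-C4 stands at 54% of its change in bond order, and O5-C7 stands at 17% of its change in bond order. The two forming bonds have made 35% of their change in bond order on average. The two forming bonds carry a synchronicity of 0.48 at the transition state. The blind forecast that the transition state would be early holds: this is an early transition state.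

What does the route look like as a whole? The path has a single stage, and along the path C1-C4 changes before O5-C7. Looking at the motion across the saddle, C1-C4 makes up 93% of the stretching of the two forming bonds in the imaginary mode, and O5-C7 makes up 7% of the stretching of the two forming bonds in the imaginary mode.

Which way do electrons move between the partners? Partner B offers the HOMO of partner B at -5.7 eV at B3LYP-D3(BJ)/def2-SVP, and partner A offers the LUMO of partner A at -2.1 eV at B3LYP-D3(BJ)/def2-SVP. The opposite pairing uses the HOMO of partner A at -7.2 eV at B3LYP-D3(BJ)/def2-SVP and the LUMO of partner B at -0.5 eV at B3LYP-D3(BJ)/def2-SVP. The gap from the HOMO of partner A to the LUMO of partner B at B3LYP-D3(BJ)/def2-SVP, 6.7 eV, is larger than the gap from the HOMO of partner B to the LUMO of partner A at B3LYP-D3(BJ)/def2-SVP, 3.6 eV. Across the new contacts, partner B has given up 0.27 e of charge at the transition state. On the oxygen the calculation records -0.39 e on O5 at the reactant end of the path, then -0.49 e on O5 at the transition state.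

Last question, the energy: unless the sentence names something else, read every energy as enthalpy at ωB97M-V/def2-TZVP on geometries from B3LYP-D3(BJ)/def2-SVP in the gas phase and every barrier as measured from the separated molecules. This step's numbers are for its endo transition state. Endo and exo go by the alkene's methyl group here, and not by its thioether group. The step as a whole comes with a -26.7 kcal/mol reaction energy in enthalpy between the separate, relaxed molecules of the two sides at ωB97M-V/def2-TZVP//B3LYP-D3(BJ)/def2-SVP in the gas phase. Getting to the saddle takes a 21.8 kcal/mol barrier in enthalpy above the separated molecules at ωB97M-V/def2-TZVP//B3LYP-D3(BJ)/def2-SVP in the gas phase. The blind forecast of 23.0 kcal/mol for the barrier in enthalpy above the separated molecules at ωB97M-V/def2-TZVP//B3LYP-D3(BJ)/def2-SVP in the gas phase was 1.2 kcal/mol too high, which counts as a hit.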